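A: Look at the two rings as drawn: the nitro member `C[C:2]1(C)[CH:1]=[CH:6][CH:5]=[C:7]([N+](=O)[O-])[S:4]1` and the ethoxy member `CCO[C:7]1=[CH:5][CH:6]=[CH:1][C:2](C)(C)[S:4]1`. Each is a six-membered ring containing one sulfur, S4. C2 carries two methyl groups, and C7 carries the group that varies.

B: Where does that group stand relative to the reacting atoms?

A: Here is the nitro case: `C[C:2]1(C)[CH:1]=[CH:6][CH:5]=[C:7]([N+](=O)[O-])[S:4]1>>C[C:2](C)=[CH:1]/[CH:6]=[CH:5]\[C:7]([N+](=O)[O-])=[S:4]`. S4-C2 breaks. C7 is bonded to S4, and S4-C7 rises to a double bond. The varied group therefore sits directly on a carbon whose bond to sulfur changes.

B: What happens along the rest of the chain?

A: C2-C1 rises to a double bond, and C6-C5 rises to a double bond. C1-C6 drops to a single bond, and C5-C7 drops to a single bond.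

B: What should one expect from the structures?

A: The forecaster reasoned that an oxygen lone pair on C7 should stabilize the forming double bond to S4 at the transition state. The forecaster argued that the nitro group would tie up the sulfur lone pair and lower the energy of the reactant, but this premise is probably mistaken: with the sulfur and the nitro group both on C7, the lone pair conjugates toward C5 and not into the nitro group. It reasoned that the nitro group would also destabilize the transition state. The forecaster concluded that the ethoxy member would have the lower barrier, and it guessed the size of the gap. The setting, unless another is named: electronic energy, ωB97M-V/def2-TZVP//B3LYP-D3(BJ)/def2-SVP, the gas phase, with a barrier measured from the reactant at its lowest located minimum. The blind forecast that the ethoxy member would have the lower barrier holds: the barrier in electronic energy above the reactant at its lowest located minimum at ωB97M-V/def2-TZVP//B3LYP-D3(BJ)/def2-SVP in the gas phase for the ethoxy member, 25.4 kcal/mol, is lower than that for the nitro member, 32.4 kcal/mol. For the size of the gap, the blind forecast of 4.0 kcal/mol for the gap by which the ethoxy member would lie below the other, both barriers taken in electronic energy above the reactant at its lowest located minimum at ωB97M-V/def2-TZVP//B3LYP-D3(BJ)/def2-SVP in the gas phase, came out 3.0 kcal/mol too small.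

B: And from one member to the other?

A: From the calculation, the barrier in electronic energy above the reactant at its lowest located minimum at ωB97M-V/def2-TZVP//B3LYP-D3(BJ)/def2-SVP in the gas phase of the nitro member lies 7.0 kcal/mol above that of the ethoxy member.

B: At the level of the geometries?

A: There the calculation has it that the barrier in electronic energy above the reactant at its lowest located minimum at B3LYP-D3(BJ)/def2-SVP in the gas phase for the ethoxy member, 16.4 kcal/mol, is lower than that for the nitro member, 24.3 kcal/mol.

B: Then the transition states. S4-C2 is the bond to look at.

A: By bond order is meant the Wiberg bond order in the IAO basis, at B3LYP-D3(BJ)/def2-SVP. In the optimised saddle points, the share of its change in bond order that S4-C2 has made at the transition state of the ethoxy member, 60%, is smaller than that at the transition state of the nitro member, 72%. As for the place on the path, the transition state is late in both members.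

B: Where does the step end?

A: For the two computed end points, the reaction energy in electronic energy between the reactant and the product, each at its lowest located minimum at ωB97M-V/def2-TZVP//B3LYP-D3(BJ)/def2-SVP in the gas phase for the ethoxy member, 5.5 kcal/mol, is lower than that for the nitro member, 20.4 kcal/mol.

B: Does the share of change in S4-C2 go along with the barrier here?

A: In this pair the lower barrier in electronic energy above the reactant at its lowest located minimum at ωB97M-V/def2-TZVP//B3LYP-D3(BJ)/def2-SVP in the gas phase goes with the smaller share of its change in bond order that S4-C2 has made at the transition state.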